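`CC(=O)N(C)[C:7]1=[C:8](C)[N:5](C)[C:1](=[O:9])[C:6]1=[O:2]`

I start with the drawing. The ring has five atoms. C1 is a carbonyl carbon, with O9 on it, and it sits between N5 and C6. C6 is a second carbonyl carbon, with O2 on it, and it is joined to C7. N5 carries a methyl group. C8 carries a methyl group too. C7 carries an amide nitrogen, and that nitrogen bears a methyl group and an acetyl group. C7 and C8 share the ring's double bond.

Here is the step as drawn: `CC(=O)N(C)[C:7]1=[C:8](C)[N:5](C)[C:1](=[O:9])[C:6]1=[O:2]>>CC(=O)N(C)[C:7](/[C:8](C)=[N:5]/C)=[C:6]=[O:2].[C-:1]#[O+:9]`. The step drawn here, read from left to right, is a loss of carbon monoxide from a pyrrole-2,3-dione to an imidoylketene.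

I read the changes off both sides. N5-C1 breaks. C1-C6 breaks. C1 and O9 leave as carbon monoxide, and C1-O9 rises to a triple bond. N5-C8 rises to a double bond. C6-C7 rises to a double bond. C7-C8 drops to a single bond.

Now my questions. How high is the saddle point? From which starting point do I count it? What happens to the number at other levels on the same geometries? What happens to it in a continuum medium?

I need an energy convention now: unless something else is named, an energy here is an electronic energy at ωB97M-V/def2-TZVP on geometries from B3LYP-D3(BJ)/def2-SVP in the gas phase, and a barrier is counted from the reactant at its lowest located minimum. For the saddle point of this step, the calculation gives a barrier of 46.8 kcal/mol in electronic energy above the reactant at its lowest located minimum at ωB97M-V/def2-TZVP//B3LYP-D3(BJ)/def2-SVP in the gas phase.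

One molecule starts this step. The path also has a minimum of its own at its reactant end. Counted from that point, the step has a barrier of 46.8 kcal/mol in electronic energy above the minimum at the reactant end of the path at ωB97M-V/def2-TZVP//B3LYP-D3(BJ)/def2-SVP in the gas phase.

Next I change the level and keep the structures. With the saddle point and the minima on both sides kept as optimised at B3LYP-D3(BJ)/def2-SVP, the barrier in electronic energy above the reactant at its lowest located minimum in the gas phase comes to 49.2 kcal/mol at B3LYP-D3(BJ)/def2-SVP, 47.0 kcal/mol at M06-2X/def2-TZVP, 57.8 kcal/mol at PBE0-D3(BJ)/def2-SVP, 55.6 kcal/mol at ωB97X-D/def2-SVP and 46.8 kcal/mol at ωB97M-V/def2-TZVP.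

I now take each level in turn against the level of the geometries. Set against B3LYP-D3(BJ)/def2-SVP, M06-2X/def2-TZVP//B3LYP-D3(BJ)/def2-SVP lowers the barrier, counted from the reactant at its lowest located minimum, by 2.2 kcal/mol, both in electronic energy in the gas phase. Then comes the second comparison: set against B3LYP-D3(BJ)/def2-SVP, PBE0-D3(BJ)/def2-SVP//B3LYP-D3(BJ)/def2-SVP raises the barrier, counted from the reactant at its lowest located minimum, by 8.6 kcal/mol, both in electronic energy in the gas phase. The third comparison is this one: set against B3LYP-D3(BJ)/def2-SVP, ωB97X-D/def2-SVP//B3LYP-D3(BJ)/def2-SVP raises the barrier, counted from the reactant at its lowest located minimum, by 6.4 kcal/mol, both in electronic energy in the gas phase.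

The medium comes last, one solvent at a time, with two continuum models for each. For the one solvent, going from the gas phase to a conductor-like polarizable continuum model of toluene at B3LYP-D3(BJ)/def2-SVP, in electronic energy, raises the barrier, counted from the reactant at its lowest located minimum, by 3.3 kcal/mol, and going from the gas phase to the SMD (solvation model based on density) continuum model of toluene at B3LYP-D3(BJ)/def2-SVP, in electronic energy, raises the barrier, counted from the reactant at its lowest located minimum, by 4.6 kcal/mol. For the other solvent, going from the gas phase to a conductor-like polarizable continuum model of acetonitrile at B3LYP-D3(BJ)/def2-SVP, in electronic energy, raises the barrier, counted from the reactant at its lowest located minimum, by 6.4 kcal/mol, and going from the gas phase to the SMD (solvation model based on density) continuum model of acetonitrile at B3LYP-D3(BJ)/def2-SVP, in electronic energy, raises the barrier, counted from the reactant at its lowest located minimum, by 7.6 kcal/mol.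

That leaves the place where the step leads. The step has a 41.5 kcal/mol reaction energy in electronic energy between the minima at the two ends of the path at B3LYP-D3(BJ)/def2-SVP in the gas phase. It also has a 33.3 kcal/mol reaction energy in electronic energy between the minima at the two ends of the path at ωB97M-V/def2-TZVP//B3LYP-D3(BJ)/def2-SVP in the gas phase.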